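`N#[N+][C:3](=C[O-])[C:4]#[N:1]`

Let us start with the bonds. N1-C3 forms, and on the drawing that is the one new bond of this step. N1 is the nitrogen of the cyano group, C4 is its carbon, and C3 is the carbon that carries the cyano group, the diazonium group and the carbon bearing the oxide. We write the starting material as `N#[N+][C:3](=C[O-])[C:4]#[N:1]` and the product as `[N-]=N[C@:3]1(C=O)[N+:1]#[C:4]1`.

What does the drawing tell us? In the starting material N1 is bonded to C4 alone, and C4 is bonded to C3. Once N1 is joined to C3 as well, these atoms close a ring in the product. The formal charges move too. The positive charge sits on the inner diazo nitrogen at the start and on N1 at the end. The negative charge sits on the oxygen at the start and on the terminal diazo nitrogen at the end, and the oxide carbon is drawn as an aldehyde in the product: its bond to oxygen becomes double and its double bond to C3 becomes single, while the N-N triple bond becomes double. At the saddle point the reacting atoms N1 and C3 form a ring of three atoms with C4, which stays bonded to both.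

We now ask how high the saddle point lies. Here we have to say what we count from and in what terms: barriers are counted from the minimum at the reactant end of the path; unless something else is named they are given in electronic energy, in the gas phase, at B3LYP-D3(BJ)/def2-SVP. The saddle point and the minima on both sides were optimised there, and every other level is a single point on those structures.

So the open questions are these. What does the geometry's own level give for the climb? What does the dispersion term contribute to it? What does the other functional with its other basis set give on the same structures?

For the geometry's own level, the calculation finds a 62.2 kcal/mol barrier in electronic energy above the minimum at the reactant end of the path at B3LYP-D3(BJ)/def2-SVP in the gas phase. Next we strip the dispersion correction and keep the rest, which leaves us with a 62.3 kcal/mol barrier in electronic energy above the minimum at the reactant end of the path at B3LYP/def2-SVP//B3LYP-D3(BJ)/def2-SVP in the gas phase. As for the term itself, at B3LYP-D3(BJ)/def2-SVP, in electronic energy, the D3(BJ) dispersion term moves the barrier, counted from the minimum at the reactant end of the path, by 0.1 kcal/mol, which counts as about the same. The product end belongs on the board as well, and at the geometry's own level we obtain a reaction energy in electronic energy between the minima at the two ends of the path at B3LYP-D3(BJ)/def2-SVP in the gas phase that comes to 53.7 kcal/mol.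

Then we turn to the remaining level, where the single points yield a 59.3 kcal/mol barrier in electronic energy above the minimum at the reactant end of the path at ωB97M-V/def2-TZVP//B3LYP-D3(BJ)/def2-SVP in the gas phase. For the product end the same single points come out with a reaction energy in electronic energy between the minima at the two ends of the path at ωB97M-V/def2-TZVP//B3LYP-D3(BJ)/def2-SVP in the gas phase that comes to 48.2 kcal/mol. For the barrier, set against B3LYP-D3(BJ)/def2-SVP, ωB97M-V/def2-TZVP//B3LYP-D3(BJ)/def2-SVP lowers the barrier, counted from the minimum at the reactant end of the path, by 2.9 kcal/mol, both in electronic energy in the gas phase.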